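`COC(=O)[N:4]=[N+:3]=[N-:9].CC(C)(C)[C:7]#[C:2]C`

N4 carries a methyl ester group through the carbonyl carbon, N3 sits in the middle of the nitrogen chain with nothing on it, and N9 at the far end carries nothing either. On the other molecule, C7 carries a tert-butyl group and C2 carries a methyl group. The whole step, as drawn, is `COC(=O)[N:4]=[N+:3]=[N-:9].CC(C)(C)[C:7]#[C:2]C>>COC(=O)[n:4]1[n:3][n:9][c:2](C)[c:7]1C(C)(C)C`.

The step drawn here, read from left to right, is a 1,3-dipolar cycloaddition of an azide to an alkyne. Partner A is `COC(=O)[N:4]=[N+:3]=[N-:9]`, which bears N3, N4 and N9, and partner B is `C[C:2]#[C:7]C(C)(C)C`, which bears C2 and C7. N4-C7 and N9-C2 are the two new bonds that form. The product is a five-membered ring made of three nitrogens and two carbons, with the ester on one ring nitrogen and the two alkyl groups on neighbouring ring carbons.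

For a chemist reading only these structures, the ester on N4 and the tert-butyl group on C7 would end up side by side in the ring. The forecaster reasoned that this pairing should hold N4-C7 back at the transition state. It expected N9-C2 to be the further along of the two bonds. The forecaster guessed a length for each forming bond to go with that. It reasoned that the azide would have to bend and the alkyne would have to distort, and that the tert-butyl group would add to the cost. The forecaster expected a slow step with a barrier to match.

Now to the top of the climb, where the reacting atoms form a ring of five atoms. The optimised structure has 2.37 Å for N4-C7 and 2.07 Å for N9-C2 at the transition state. The forecast of 2.30 Å for N4-C7 turned out 0.07 Å too short, which counts as a hit. The forecast of 2.15 Å for N9-C2 turned out 0.08 Å too long, which counts as a hit.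

How far have the bonds come? The bond orders are of Wiberg's kind, in the IAO basis and the charges are IAO charges, at B3LYP-D3(BJ)/def2-SVP. The forming bonds carry a bond order of 0.21 for N4-C7 at the transition state and a bond order of 0.34 for N9-C2. The bonds already drawn in the two partners carry a bond order of 1.36 for N4-N3, a bond order of 2.14 for N3-N9 and a bond order of 2.44 for C7-C2. N4-C7 has covered 18% of the way to its product bond order, and N9-C2 has covered 26% of the way to its product bond order. The two forming bonds have made 22% of their change in bond order on average, and the transition state is early. The same structure has a synchronicity of 0.80 at the transition state. The motion over the top comes with a single imaginary frequency of 303i cm-1. N4-C7 makes up 19% of the stretching of the two forming bonds in the imaginary mode, and N9-C2 makes up 81% of the stretching of the two forming bonds in the imaginary mode. The blind forecast that N9-C2 would be further along than N4-C7 at the transition state has the numbers leaning in its favour: they put N9-C2 ahead, though not by enough on every measure for a firm call. Over the whole route, the path has a single stage.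

How high is the climb, then? What follows is free energy (low modes after Grimme, 1 atm) at ωB97M-V/def2-TZVP on geometries from B3LYP-D3(BJ)/def2-SVP in the gas phase, with each barrier counted from the complex of the two partners, wherever nothing else is named. The calculation gives a barrier of 26.0 kcal/mol at ωB97M-V/def2-TZVP//B3LYP-D3(BJ)/def2-SVP in the gas phase, in free energy (low modes after Grimme, 1 atm), above the complex of the two partners. The blind forecast of 28.5 kcal/mol for the barrier in free energy (low modes after Grimme, 1 atm) above the complex of the two partners at ωB97M-V/def2-TZVP//B3LYP-D3(BJ)/def2-SVP in the gas phase turned out 2.5 kcal/mol too high. The path ends at the ring product `COC(=O)n1nnc(C)c1C(C)(C)C`, with a -48.3 kcal/mol reaction energy at ωB97M-V/def2-TZVP//B3LYP-D3(BJ)/def2-SVP in the gas phase, in free energy (low modes after Grimme, 1 atm), between the minima at the two ends of the path.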